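`CC(C)(C)[C:9](=[CH2:4])[CH2:2][N+:8](C)(C)[O-:6]`

A tert-butyl group sits on C9, the central carbon of the three-carbon unit C4, C9 and C2, and two methyl groups sit on N8. The step as drawn is `CC(C)(C)[C:9](=[CH2:4])[CH2:2][N+:8](C)(C)[O-:6]>>CC(C)(C)[C:9]([CH2:4][O:6][N:8](C)C)=[CH2:2]`. The step drawn here, read from left to right, is a [2,3]-Meisenheimer rearrangement of an allylic amine oxide. The reactant, `[CH2:4]=[C:9]([CH2:2][N+:8](C)(C)[O-:6])C(C)(C)C`, is neutral overall and carries two formal charges, plus on N8 and minus on O6. In this molecule C4 is a terminal methylene, tied to C9 by the drawn double bond, and C2 is the methylene that links C9 to N8. The product, `[CH2:2]=[C:9]([CH2:4][O:6][N:8](C)C)C(C)(C)C`, is a single neutral molecule with the same atoms and carries no formal charges. In it, O6 stands between C4 and N8, and C2 is the terminal methylene. Read along the reactant from O6 through N8, C2 and C9 to C4: these five atoms are linked end to end, with O6 and C4 as the two ends. The new bond C4-O6 joins those two ends, and C2-N8 breaks. One molecule stands on each side of the arrow, so the change lies in the connections alone. Along the carbon unit, C9-C2 rises to a double bond and C4-C9 drops to a single bond. Energies, geometries and harmonic frequencies alike come from B3LYP-D3(BJ)/def2-SVP, gas phase; in this class one molecule becomes another; the two reaction energies told here are taken between the reactant and the product, each at its lowest located minimum, as the product side's energy less the reactant side's. This step's reaction energy is -14.8 kcal/mol in electronic energy and -15.8 kcal/mol with zero-point energy: a correction of -1.0 kcal/mol. The correction is a change in zero-point energy, the energy that every vibration keeps even at absolute zero: no molecule is gained or lost here, so the correction reflects stiffer or softer vibrations, not more or fewer of them. Across all classes, over 14,077 computed steps in which one molecule becomes another (none larger than 26 non-hydrogen atoms), 0.0 kcal/mol is the median correction, and from -0.9 kcal/mol to +1.8 kcal/mol lie four in five; where no class is known, nothing is added to the electronic reaction energy; keep a margin of 1.8 kcal/mol. In this class by itself 33 steps are counted: a median correction of -0.7 kcal/mol, with four in five from -1.0 kcal/mol to -0.1 kcal/mol; the step told here stands at the lower end of that range. Knowing the class sharpens the estimate: take 0.7 kcal/mol off the electronic reaction energy of a further step to reach the one with zero-point energy, margin 0.6 kcal/mol, as far as that range reaches from the median; such a margin covers the correction alone and says nothing of how accurate either reaction energy is. On this step the coarser rule adds nothing: -14.8 kcal/mol against -15.8 kcal/mol computed, 1.0 kcal/mol apart, inside the coarser rule's margin of 1.8 kcal/mol. The class's rule yields -14.8 kcal/mol less 0.7 kcal/mol, that is -15.5 kcal/mol, and leaves 0.3 kcal/mol to the computed -15.8 kcal/mol: inside the class's margin of 0.6 kcal/mol; on this step the class's rule is the closer of the two.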